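I start with the drawing: `CC(C)(F)[C:9]#[CH:8].C1CO[BH:2]O1>>CC(C)(F)/[CH:9]=[CH:8]/[B:2]1OCCO1`. C9 carries a carbon that bears two methyl groups and a fluorine. C8 sits at the end of the chain and carries one hydrogen of its own. On the other side, the boron compound is a five-membered ring with two oxygens and two methylene groups. B2 is bonded to both ring oxygens and carries H2, and nothing else.

The step drawn here, read from left to right, is a hydroboration of an alkyne by a free monomeric borane, boron and hydrogen adding to one side over four centres. Partner A is `[CH:8]#[C:9]C(C)(C)F`, which bears C8 and C9, and partner B is `[BH:2]1OCCO1`, which bears H2 and B2.

Now I list the changes. Two bonds form: C8-B2 and C9-H2. One bond breaks: B2-H2. C8-C9 is drawn triple on the left and double on the right. So boron ends on C8, the end carbon, and H2 ends on C9, the carbon next to the one that bears the fluorine. Three questions stay open for me. How long are these bonds at the transition state? How high is the barrier? Where does the step end?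

I take the geometry next. The transition state has 1.76 Å for C8-B2 and 1.69 Å for C9-H2 and 1.27 Å for B2-H2 at the transition state. To judge those lengths I need the two ends of the path. The path begins with B2-H2 measuring 1.20 Å at the reactant end of the path. It finishes with C8-B2 measuring 1.55 Å at the product end of the path and C9-H2 measuring 1.10 Å.

Lengths alone leave me unsure, so I move to bond orders. The charges are IAO charges and the bond orders are of Wiberg's kind, in the IAO basis, at B3LYP-D3(BJ)/def2-SVP. Which of the two new bonds has come further? At the transition state, C9-H2 is less advanced than C8-B2. In numbers, the bond order of C9-H2 at the transition state, 0.16, is smaller than that of C8-B2, 0.53. How far has each bond travelled? C8-B2 has made 52% of its change in bond order at the transition state. C9-H2 has made 17% of its change in bond order. B2-H2 has made 31% of its change in bond order. Where does that put the saddle point? On average the three forming and breaking bonds stand at 34% of their change in bond order, and the transition state is early. Is there an intermediate on the way? The path has a single stage.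

Which partner gives electrons? Partner A has given up 0.22 e of charge at the transition state, and partner B has taken up 0.22 e of charge at the transition state.

Now I can ask for the height. The level is ωB97M-V/def2-TZVP//B3LYP-D3(BJ)/def2-SVP in the gas phase, the energies are given in free energy (harmonic, 1 atm) and a barrier is counted from the separated molecules, unless something else is named. The climb comes out as a 45.2 kcal/mol barrier at ωB97M-V/def2-TZVP//B3LYP-D3(BJ)/def2-SVP in the gas phase, in free energy (harmonic, 1 atm), above the separated molecules.

What does it cost to bend each partner into shape? I switch to electronic energy for this one question. The electronic distortion energy of partner B at B3LYP-D3(BJ)/def2-SVP in the gas phase, 27.8 kcal/mol, is larger than that of partner A, 9.1 kcal/mol. The 9.1 kcal/mol of electronic energy to distort partner A, the 27.8 kcal/mol of electronic energy to distort partner B and the electronic interaction energy of -5.4 kcal/mol between them add up to the barrier of 31.5 kcal/mol in electronic energy above the separated molecules at B3LYP-D3(BJ)/def2-SVP in the gas phase.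

My last question is where the step ends. The calculation arrives at a reaction energy of -37.1 kcal/mol at ωB97M-V/def2-TZVP//B3LYP-D3(BJ)/def2-SVP in the gas phase, in free energy (harmonic, 1 atm), between the separate, relaxed molecules of the two sides.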